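Let us put the two partners on the board and read what sits around each reacting atom. On the left we draw `[CH:7]#[N+:2][CH2-:8]`: C7 carries one hydrogen and a triple bond to N2, N2 bears the formal positive charge, and C8 is a methylene end with the formal negative charge. On the right we draw the alkene `CC[C:4]1=[CH:3]CCCC1`. It is a six-membered ring with an ethyl group on its double bond. C4 carries that ethyl group and a ring methylene beside its double bond to C3, so it has no hydrogen. C3 carries one hydrogen and a ring methylene of its own.

Each end of the first molecule can reach either alkene carbon, so we have a fork. Path 2 is drawn in full as `[CH:7]#[N+:2][CH2-:8].CC[C:4]1=[CH:3]CCCC1>>CC[C@:4]12CCCC[C@H:3]1[CH:7]=[N:2][CH2:8]2`: C7-C3 forms and C8-C4 forms. In path 1 the pairing is crossed: C7-C4 forms and C8-C3 forms, and we arrive at `CC[C@:4]12[CH:7]=[N:2][CH2:8][C@H:3]1CCCC2`. On both paths C3-C4 drops to a single bond and C7-N2 drops to a double bond.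

What should we look for? Here a forecaster would start from the structures alone. The forecaster reasoned that the methylene end C8 would be the nucleophilic end of the first molecule, a premise that is probably mistaken, since in a simple nitrile ylide that role usually falls to the nitrile carbon, here C7. The forecaster reasoned that the frontier orbitals of the alkene would lean toward its less substituted carbon, and it reasoned that this would send C8 to C3. The forecaster argued that the slim nitrile carbon C7 would suit the fully substituted C4 better than the methylene end would. The forecaster expected that path 1 would have the lower barrier.

For the energies we now need, here the level is ωB97M-V/def2-TZVP//B3LYP-D3(BJ)/def2-SVP in the gas phase, energies are told in electronic energy and a barrier is measured from the separated molecules, save where something else is named. The blind forecast that path 1 would have the lower barrier does not hold: the barrier in electronic energy above the separated molecules at ωB97M-V/def2-TZVP//B3LYP-D3(BJ)/def2-SVP in the gas phase on path 2, 13.1 kcal/mol, and that on path 1, 14.0 kcal/mol, are about the same. Set side by side, the barrier in electronic energy above the separated molecules at ωB97M-V/def2-TZVP//B3LYP-D3(BJ)/def2-SVP in the gas phase of path 1 and that of path 2 lie 0.9 kcal/mol apart, which counts as about the same. Path 2 and path 1 lie too close to name a winner.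

Next we walk along each path to its transition state. The charges are IAO charges and the bond orders are of Wiberg's kind, in the IAO basis, at B3LYP-D3(BJ)/def2-SVP. The transition state is early in both paths. We take path 2 and its two new bonds: C7-C3 has covered 27% of the way to its product bond order at the transition state of path 2, and C8-C4 has covered 28% of the way to its product bond order. For the balance between the two, C8-C4 and C7-C3 are about equally far along at the transition state of path 2. Path 1 has its own pair of new bonds: C7-C4 has covered 24% of the way to its product bond order at the transition state of path 1, and C8-C3 has covered 25% of the way to its product bond order. At the transition state of path 1, C8-C3 and C7-C4 are about equally far along.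

Now we look at the alkene carbons at the saddle point. Path 2 carries a charge of -0.16 e on C3 at the transition state of path 2 and a charge of -0.02 e on C4. Path 1 carries a charge of 0.01 e on C4 at the transition state of path 1 and a charge of -0.18 e on C3. At the two ends of `[CH:7]#[N+:2][CH2-:8]`, the two paths are about the same in the charge on C7 and the charge on C8, all at the transition state.

Past the saddle points the rings are closed. Path 2 ends at its product with a reaction energy on path 2 of -73.2 kcal/mol in electronic energy between the separate, relaxed molecules of the two sides at ωB97M-V/def2-TZVP//B3LYP-D3(BJ)/def2-SVP in the gas phase. Path 1 ends at its product with a reaction energy on path 1 of -72.2 kcal/mol in electronic energy between the separate, relaxed molecules of the two sides at ωB97M-V/def2-TZVP//B3LYP-D3(BJ)/def2-SVP in the gas phase. We close with one more pair of barriers: the barrier in electronic energy above the separated molecules at B3LYP-D3(BJ)/def2-SVP in the gas phase on path 2, 10.1 kcal/mol, and that on path 1, 11.0 kcal/mol, are about the same.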